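Seeing `CO[B:5](OC)[C@@H:2]1[CH:9]=[CH:7][C:6](c2ccco2)=[CH:3]1>>CO[B:5](OC)[C@H:9]1[CH:2]=[CH:3][C:6](c2ccco2)=[CH:7]1`, the forecaster thought of the empty p orbital on boron as what would steer the group around the ring. The step drawn here, read from left to right, is a [1,5]-sigmatropic shift of a boryl group around a cyclopentadiene ring. The two sides of this step are mirror images of one molecule, which a drawing without stereo marks does not show: the step is degenerate.

What can be read from the drawing alone? In the reactant, B5 carries two methoxy groups and is bonded to the saturated ring carbon C2, while C6 carries the furyl group. B5-C2 breaks and B5-C9 forms. As drawn, C2-C3 and C7-C6 rise to double bonds, while C9-C7 and C6-C3 drop to single bonds.

How high would the climb be? The forecaster reasoned that the p orbital on boron would accept electron density from the adjacent double bond while the old bond was still partly intact. It pictured a bridged three-centre arrangement, with boron partially bonded to both C2 and C9. The forecaster argued that the oxygen lone pairs of the methoxy groups would make boron a weaker acceptor. That should make the bridging less effective and push the barrier up.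

Where on the path would the transition state lie? The forecaster reasoned that the furyl group would stand on an internal diene carbon on both sides, so its conjugation with the ring should stay essentially unchanged. It concluded that the step should be close to thermoneutral and that the transition state should be central.

How long would the two boron-carbon contacts be? The forecaster expected both to be stretched and similar in length. It guessed that the breaking B5-C2 would be marginally shorter than the forming B5-C9, since it mistakenly took the furyl-bearing diene to be a shade more stable in the product's arrangement, when the two arrangements are mirror images and equally stable.

The height of the climb is the thing to settle now. Barriers are counted from the reactant at its lowest located minimum; unless something else is named they are given in electronic energy, in the gas phase, at ωB97M-V/def2-TZVP//B3LYP-D3(BJ)/def2-SVP. For this step the calculation gives a barrier of 15.8 kcal/mol in electronic energy above the reactant at its lowest located minimum at ωB97M-V/def2-TZVP//B3LYP-D3(BJ)/def2-SVP in the gas phase. The blind forecast of 17.0 kcal/mol for the barrier in electronic energy above the reactant at its lowest located minimum at ωB97M-V/def2-TZVP//B3LYP-D3(BJ)/def2-SVP in the gas phase lies 1.2 kcal/mol over the calculated value and counts as a hit. Does the path pause anywhere on the way up? The path runs in one stage.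

What do the two contacts look like at rest? The optimised reactant has a B5-C2 distance of 1.60 Å at the reactant end of the path. At the other end stands a B5-C9 distance of 1.60 Å at the product end of the path. And at the top of the climb? The forming contact comes out as a B5-C9 distance of 1.81 Å at the transition state. The forecast of 2.10 Å for B5-C9 is 0.29 Å longer than the calculated value. For the breaking contact, the optimised structure has a B5-C2 distance of 1.81 Å. The forecast of 2.05 Å for B5-C2 is 0.24 Å longer than the calculated value. Side by side, B5-C9 at the transition state, 1.81 Å, and B5-C2, 1.81 Å, are about the same.

How much of each bond is present at that point? The bond orders are of Wiberg's kind, in the IAO basis and the charges are IAO charges, at B3LYP-D3(BJ)/def2-SVP. The two boron-carbon contacts show a bond order of 0.48 for B5-C9 at the transition state and a bond order of 0.48 for B5-C2. Next to the two boron-bearing carbons, the ring has a bond order of 1.32 for C2-C3 and a bond order of 1.32 for C9-C7. The ring around C6 has a bond order of 1.38 for C7-C6 and a bond order of 1.38 for C6-C3.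

Where does the charge stand on the three atoms at the centre of the change? Boron has a charge of 0.50 e on B5 at the reactant end of the path and a charge of 0.51 e on B5 at the transition state. The departing carbon has a charge of -0.26 e on C2 at the reactant end of the path and a charge of -0.21 e on C2 at the transition state. The receiving carbon has a charge of -0.14 e on C9 at the reactant end of the path and a charge of -0.21 e on C9 at the transition state.

How far has each bond come on its way? B5-C9 has covered 53% of the way to its product bond order, and B5-C2 has covered 48% of the way to its product bond order. On average the two forming and breaking bonds stand at 50% of their change in bond order, with a synchronicity of 0.95 at the transition state. The blind forecast that the transition state would be central holds: this is a central transition state.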